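The reactant `CN(C)C(=O)[C:9]1=[CH:1][CH2:5][O:6][C:7](=O)[CH2:3]1` carries a dimethylamide group on C9, and C9 is one end of the ring's carbon-carbon double bond, C9-C1. The ring has six atoms: C9, C1, C5, O6, C7 and C3. C1 bears one hydrogen and is joined to C5, a methylene group that is also bonded to the ring oxygen O6. O6 is joined to C7, the carbonyl carbon of the lactone, and C7 is joined to C3, a second methylene group that closes the ring at C9.

Two bonds of the ring break, C3-C7 and C5-O6. C3-C9 and C1-C5 each rise to a double bond. O6-C7 rises to a double bond as well, and C9-C1 drops to a single bond. What remains is the diene `[CH2:5]=[CH:1][C:9](=[CH2:3])C(=O)N(C)C`, with the dimethylamide group on C9, and the atoms C7 and O6 leave as carbon dioxide, `O=C=O`.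

The forecaster reasoned that a single transition state would link the two ends, with no intermediate between them. It expected C5-O6 to change before C3-C7. The forecaster argued that the carbon-oxygen bond would be the weaker and more polarized of the two. It reasoned that negative charge on stretching would rest on an oxygen of a carboxylate-like fragment, and that C3-C7 would become easy to cleave only once the oxygen end had loosened. The forecaster reasoned that the dimethylamide group would do little to this order, since C9 would keep its connections throughout. The forecaster argued that this loss of carbon dioxide would need real heating, and it guessed a barrier to match. The forecaster reasoned that the transition state should sit roughly midway between the two ends.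

The path can now be followed from the reactant end, and two conventions apply to everything that comes next. Unless something else is named, an energy here is an electronic energy at B3LYP-D3(BJ)/def2-SVP in the gas phase, and a barrier is counted from the minimum at the reactant end of the path. Bond orders are Wiberg bond orders in the IAO basis.

The place to begin is the pair of ring bonds that have to go. At 2% of the stretch of the path in which the bonds change the electronic energy at B3LYP-D3(BJ)/def2-SVP in the gas phase is 11.4 kcal/mol above the minimum at the reactant end of the path, with C3-C7 at 1.52 Å (bond order 0.94), C5-O6 at 1.61 Å (0.84).

The next place to look is the top of the climb, where the same pair can be read again. The transition state comes at 52% of the stretch of the path in which the bonds change. At 52% of the stretch of the path in which the bonds change the electronic energy at B3LYP-D3(BJ)/def2-SVP in the gas phase is 37.9 kcal/mol above the minimum at the reactant end of the path, with C3-C7 at 1.74 Å (bond order 0.64), C5-O6 at 2.22 Å (0.27). The blind forecast that the transition state would be central holds: judged by how far the bond changes have come, the transition state is central.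

How high is this saddle point? The calculation arrives at a barrier in electronic energy above the minimum at the reactant end of the path at B3LYP-D3(BJ)/def2-SVP in the gas phase that comes to 37.9 kcal/mol. Alongside it stands a barrier in electronic energy above the minimum at the reactant end of the path at ωB97M-V/def2-TZVP//B3LYP-D3(BJ)/def2-SVP in the gas phase that comes to 44.1 kcal/mol. The blind forecast of 33.0 kcal/mol for the barrier in electronic energy above the minimum at the reactant end of the path at B3LYP-D3(BJ)/def2-SVP in the gas phase was 4.9 kcal/mol too low.

Do the two ring bonds change together or one after the other? C5-O6 is half changed at 39% of the stretch of the path in which the bonds change, and C3-C7 is half changed at 62% of that stretch. C5-O6 is further along than C3-C7 at the transition state. As for the sequence, the blind forecast that C5-O6 would change before C3-C7 along the path holds: along the path C5-O6 changes before C3-C7. One question remains, the shape of the whole path: the forecast that the path would run in one stage holds: along the path the bonds change in one stage.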